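Start with the groups that sit on and next to the reacting atoms, and read them off the reaction as drawn: `C[N:1]1[C:3](=O)[CH2:7][C@@H:5]1c1ccoc1>>C[N:1]=[C:3]=O.c1cc([CH:5]=[CH2:7])co1`. As drawn, from left to right, this step is a [2+2] cycloreversion of a beta-lactam to an alkene and an isocyanate. What do you see on the left? You see one molecule, `C[N:1]1[C:3](=O)[CH2:7][C@@H:5]1c1ccoc1`, with a four-membered ring made of N1, C3, C7 and C5. N1 is the ring nitrogen, and it carries a methyl group outside the ring. C3 is the carbonyl carbon, double-bonded to its oxygen, and N1-C3 is the amide link of the lactam. C7 is a plain methylene, with two hydrogens and no other substituent. C5 is the stereocentre: it bears one hydrogen and a furan ring, attached through a ring carbon that has no bond to the ring oxygen. So C5 stands between N1 and C7, and C3 stands between N1 and C7 on the other side of the ring.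

Which bonds have to change? Walk around the ring. C7-C3 breaks, and C5-N1 breaks; these two bonds lie opposite each other in the four-membered ring. The remaining two ring bonds stay in place: C7-C5 rises to a double bond, and N1-C3 rises to a double bond. The methyl group, the carbonyl oxygen and the furan ring hold no bond on that list.

And what stands on the right? There are two molecules. In `C[N:1]=[C:3]=O`, C3 now bears two double bonds, one to N1 and one to its oxygen, and N1 keeps its methyl group. In `[CH2:7]=[CH:5]c1ccoc1`, the new double bond joins C5, which keeps its hydrogen and the furan ring, to C7, now a terminal methylene.

B3LYP-D3(BJ)/def2-SVP for energies, geometries and harmonic frequencies alike, an ideal gas at 298.15 K and 1 atm; in this class one molecule passes through the saddle point, and barriers count from the reactant at its lowest located minimum. The Gibbs free energy of activation is the electronic barrier plus the changes in zero-point energy and thermal enthalpy, plus the entropy term, which is minus the temperature times the change in entropy. In electronic energy 46.5 kcal/mol, in free energy 45.0 kcal/mol: this reaction's correction comes to -1.5 kcal/mol. Over 43 counted reactions of the class: a median of -3.8 kcal/mol, -4.8 kcal/mol to -2.3 kcal/mol for four in five; here it lies over that range. A margin of 1.5 kcal/mol around the electronic barrier less 3.8 kcal/mol took in at least four in five of these reactions: keep it for a further reaction. Here: 46.5 kcal/mol less 3.8 kcal/mol leaves 42.7 kcal/mol, against 45.0 kcal/mol computed: 2.3 kcal/mol apart, outside the margin.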